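`C[C:6]1=[C:7](c2ccccc2Cl)[N:5](C)[C:4](=[O:2])[C:1]1=O`

The bonds to break are N5-C4 and C4-C1, and the drawing has no new bond to make between atoms that start apart: `C[C:6]1=[C:7](c2ccccc2Cl)[N:5](C)[C:4](=[O:2])[C:1]1=O>>C[C:6](/[C:7](c1ccccc1Cl)=[N:5]/C)=[C:1]=O.[C-:4]#[O+:2]`. The step drawn here, read from left to right, is a loss of carbon monoxide from a pyrrole-2,3-dione to an imidoylketene. The reactant is a ring of five atoms, C1, C4, N5, C7 and C6, with no formal charge. C1 and C4 are neighbouring carbonyl carbons, and O2 is the oxygen on C4. N5 and C6 each carry a methyl group, and C7 carries a phenyl ring with chlorine on the carbon next to the point of attachment. C6-C7 is the double bond of the ring. C4 has three partners in the reactant, N5, C1 and O2, and in the product it has O2 alone. That product is carbon monoxide, drawn with a formal minus charge on C4 and a formal plus charge on O2, and C4-O2, double in the reactant, is triple there. The ring opens to a chain that runs from N5 through C7 and C6 to C1. N5-C7 rises to a double bond, which makes N5 the nitrogen of an imine and C7 its carbon. C6-C7 drops to a single bond. C1-C6 rises to a double bond, and C1, bonded now to C6 and its own oxygen and to nothing else, is the central carbon of the ketene. Barriers are told in electronic energy, at B3LYP-D3(BJ)/def2-SVP; as its zero a barrier has the reactant at its lowest located minimum; no structure was relaxed in a solvent model: each such model acts on the gas-phase geometries as they are. In a conductor-like polarizable continuum model of acetonitrile this step's barrier is 54.0 kcal/mol; in the SMD (solvation model based on density) continuum model of acetonitrile it is 55.6 kcal/mol: a change of +1.6 kcal/mol. Among the steps counted for the class, 245 in all, a median shift of +1.6 kcal/mol is found, and a span of +1.3 kcal/mol to +1.9 kcal/mol for eight of ten; this step belongs to those counted and lies within that span. If a further step of this class is in question, add 1.6 kcal/mol to its barrier in the conductor-like model of acetonitrile to estimate the one in the SMD model of acetonitrile; that estimate has a margin of 0.3 kcal/mol, the farthest that the span runs from its median; the margin is on the shift alone, not on how true either model is. Put to this step, the rule gives 54.0 kcal/mol plus 1.6 kcal/mol, or 55.6 kcal/mol: to the tenth the barrier computed in the SMD model of acetonitrile; without the 1.6 kcal/mol of the rule the gap is 1.6 kcal/mol.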